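In the reaction as drawn, `O=[C:11]1[O:3][C@H:6]2[CH:4]=[CH:7][C@:8]1(Cl)[CH:1]=[C:9]2c1ccco1>>O=[C:11]=[O:3].Cl[c:8]1[cH:7][cH:4][cH:6][c:9](-c2ccco2)[cH:1]1`, C8 carries a chlorine atom and C6 carries a hydrogen atom. C9, the neighbour of C6, carries a furan ring, joined through the furan carbon next to the furan oxygen. C1, C7 and C4 each carry one hydrogen atom. C11 is a carbonyl carbon, bonded to its carbonyl oxygen, to the ring oxygen O3 and to C8. The reactant `O=[C:11]1[O:3][C@H:6]2[CH:4]=[CH:7][C@:8]1(Cl)[CH:1]=[C:9]2c1ccco1` has two bridgehead carbons, C6 and C8, and three bridges of two atoms each run between them: C4 and C7, joined by a double bond; C9 and C1, joined by a double bond; and O3 and C11, the ester link. C1 stands between C8 and C9, so the carbon with the chlorine atom and the carbon with the furan ring are one carbon apart.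

The step drawn here, read from left to right, is a retro-Diels-Alder loss of carbon dioxide from the bicyclic adduct of a 2-pyrone and an alkyne.

Two bonds break in this step, C8-C11 and C6-O3. They differ in kind: C8-C11 is a carbon-carbon bond at the bridgehead with the chlorine atom, and C6-O3 is a carbon-oxygen bond at the bridgehead with the hydrogen atom. These two bonds are what tie the bridge of O3 and C11 to the rest of the molecule. Once both are broken, that bridge leaves as `O=[C:11]=[O:3]`: C11 stays bonded to its carbonyl oxygen, and O3-C11 rises to a double bond. The six carbons left behind, C8, C7, C4, C6, C9 and C1 in that order around the ring, make up the benzene ring of `Cl[c:8]1[cH:7][cH:4][cH:6][c:9](-c2ccco2)[cH:1]1`. Around this ring, C8-C7, C8-C1, C4-C6 and C6-C9, each drawn single in the reactant, gain double-bond character, while C7-C4 and C1-C9, each drawn double in the reactant, become ring bonds of the benzene ring. The furan ring appears unchanged on both sides of the arrow, still bonded to C9. C6 ends the step as a ring carbon with its hydrogen atom, and C8 as a ring carbon with its chlorine atom.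

How far a bond has come means the share that it has made of its change in Wiberg bond order between the path's two ends; energies are electronic, at B3LYP-D3(BJ)/def2-SVP, in the gas phase, counted from the minimum at the reactant end of the path. 14.8 kcal/mol up to the saddle point, -55.8 kcal/mol from end to end of the path. The saddle point in numbers: C8-C11 1.84 Å (bond order 0.56) and C6-O3 1.86 Å (bond order 0.48). At the saddle point the two breaking bonds have come 41% of their way on the mean; its class, 372 steps computed alike, has a median of 39%, with eight of ten from 36% to 41%: this step lies at the upper edge of that span, within a point of its end. These steps split at their median reaction energy, -53.4 kcal/mol: the more downhill half has its saddle points at a median of 39%, the other half at 39%: within a point of each other: in this class the two halves do not part; this step is of the more downhill half. Taken class by class, 167 classes computed alike: the classes' saddle points lie at a median of 26% in the third with the most downhill median reaction energies (-107.9 kcal/mol to -35.0 kcal/mol), 39% in the middle third, 51% in the third at the uphill end (-7.8 kcal/mol to +38.4 kcal/mol); this step's class, at -53.4 kcal/mol, belongs to the first third; for related steps textbooks know this direction, the more downhill the earlier the saddle point, as the Hammond postulate. Over the steps of this step's class the bond in C8-C11's place is the further along at the saddle point in 0 of every 100, the one in C6-O3's place in 83; in 17 the two are level or no call can be made; for this step no call can be made. On a next step of this step's class allow for 3 points to either side of the class's median: eight of ten or more of its steps lie within that.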